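`CC(=O)OC[C:4]1([N+:8](=[O:9])[O-:1])CCCC[CH2:7]1>>CC(=O)OC[C:4]1=[CH:7]CCCC1.[N:8](=[O:9])[OH:1]`

`C1CC[CH2:7][C:4](C2CC2)([N+:8](=[O:9])[O-:1])C1>>[O:9]=[N:8][OH:1].C1CC[CH:7]=[C:4](C2CC2)C1`

Each of the two reactions drawn here, read from left to right, is a five-centre loss of nitrous acid from a nitroalkane.

In the acetoxymethyl member and the cyclopropyl member alike, the reactant is a cyclohexane ring that carries a nitro group on the quaternary ring carbon C4. The nitro nitrogen N8 bears a formal positive charge and is bonded to C4, to O9 through a double bond and to O1, which bears a formal negative charge. C7 is the ring carbon next to C4, and it holds the hydrogen H7. The drawn change is the same in both reactions: the new bond H7-O1 forms, H7-C7 breaks and C4-N8 breaks, while C7-C4 rises to a double bond. The one group that differs sits on C4 itself, an atom at which bonds change: the acetoxymethyl member has a methylene carbon there, joined through oxygen to an acetyl group, and the cyclopropyl member has a three-membered carbon ring, attached through one of its atoms. Neither group holds a reacting atom. The products of each reaction are nitrous acid, which holds N8, O9, O1 and H7, and a cyclohexene that carries the group of its member on C4 of the C7-C4 double bond.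

For either member a barrier is the height above the reactant at its lowest located minimum; no lower barrier is named where the two lie within 1.0 kcal/mol; one set of geometries, from B3LYP-D3(BJ)/def2-SVP, serves both kinds of energy, and the harmonic frequencies come from there too; the level and the medium stay the same throughout: B3LYP-D3(BJ)/def2-SVP, in the gas phase; to get the zero-point-corrected energy, the harmonic vibrations' zero-point energy is added to the electronic energy.

The acetoxymethyl member's barrier stands at 44.7 kcal/mol and the cyclopropyl member's at 42.6 kcal/mol in electronic energy; the gap is 2.1 kcal/mol, and the lower barrier is the cyclopropyl member's.

In the zero-point-corrected energy, the acetoxymethyl member has a barrier of 39.5 kcal/mol and the cyclopropyl member one of 37.3 kcal/mol; the cyclopropyl member's is the lower by 2.2 kcal/mol.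

Between electronic energy and the zero-point-corrected energy the two barriers move by -5.2 kcal/mol (the acetoxymethyl member) and -5.3 kcal/mol (the cyclopropyl member): the gap (the cyclopropyl member's barrier less the acetoxymethyl member's) goes from -2.1 kcal/mol to -2.2 kcal/mol and so moves by 0.1 kcal/mol.

Across 88 counted pairs of 93 reactions in this class, a barrier's move has a median size of 5.2 kcal/mol, a gap's move one of 0.2 kcal/mol, and eight of ten gaps move by no more than 0.3 kcal/mol; the order that is called in electronic energy, in 46 pairs, stands in the zero-point-corrected energy in 45, is turned round in none and is too close to call in 1; this pair is one of those counted.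

Should a further pair of this class come up, carry the gap over from electronic energy to the zero-point-corrected energy unchanged and allow 0.3 kcal/mol, which covers eight cases of ten; a barrier by itself moves by 5.2 kcal/mol in the median, at least twice as far as a gap (0.2 kcal/mol); the 0.3 kcal/mol comes from the spread of the gaps' moves and says nothing of the error of the harmonic treatment.

This pair's gap moves by 0.1 kcal/mol, within the allowance of 0.3 kcal/mol; and the order stands: the lower barrier is the cyclopropyl member's in electronic energy and in the zero-point-corrected energy.

How often such an estimate holds was counted on some computed cases of the class; for further cases it may hold less often.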